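On seeing `C[N:8](O)[C:2](=O)C[C:6](N)=[O:1]` beside `C[N:8](O)[C:6]1(N)C[C:2](=O)[O:1]1`, the forecaster thought of one rearrangement in which all the bonds would change at once. What can anyone read off the drawings? N8 carries a methyl group and a hydroxyl group and starts on the carbonyl carbon C2. C6 is the carbon of the primary amide, with O1 as its oxygen, and a methylene group links C2 to C6. On the way to the product N8-C2 breaks. N8-C6 forms, and C2-O1 forms. The labelled reaction is `C[N:8](O)[C:2](=O)C[C:6](N)=[O:1]>>C[N:8](O)[C:6]1(N)C[C:2](=O)[O:1]1`. In the product C6 bears four single bonds, among them those to the amino group and to N8, and C2 keeps its own carbonyl oxygen.

How high should the climb be, judged from the drawings alone? The forecaster reasoned that both carbonyl groups of the reactant are stabilised by their nitrogen neighbours and that both would give this up along the path. It reasoned that C6 would have to go from a planar amide carbon to a tetrahedral one, and that the lone pair on N8 would have to be pulled away from C2. The forecaster judged that the hydroxyl group on N8 should weaken the nitrogen as a nucleophile, and that O1 should be a weak nucleophile toward C2. From all this the barrier was expected to be a high one. The forecaster thought the product should be the poorer in stabilisation, so that the step should cost energy. An energy-costing step of this kind should, the forecaster argued, have a late transition state. The two forming bonds were expected to be fairly short there and alike in length.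

What has to be known before any of this can be weighed? The geometry of the saddle point comes before everything else. The reacting atoms N8, C2, O1 and C6 form a ring of four atoms there, and the optimised structure has a single imaginary frequency of 317i cm-1. How close has the nitrogen come to its new carbon? The calculation finds an N8-C6 distance of 1.58 Å at the transition state, to be set against an N8-C6 distance of 1.45 Å at the product end of the path. On this length, the blind forecast of 1.85 Å for N8-C6 at the transition state was 0.27 Å too long. And the oxygen? The same structure shows a C2-O1 distance of 1.97 Å, while the ring once closed has a C2-O1 distance of 1.37 Å at the product end of the path. The blind forecast of 1.85 Å for C2-O1 at the transition state was 0.12 Å too short, which counts as a hit. The two forming bonds, however, are less alike in length than the forecaster expected. The bond that is given up stands at an N8-C2 distance of 1.88 Å, against an N8-C2 distance of 1.39 Å at the reactant end of the path.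

Lengths alone leave open how far each bond has changed. A further measure is needed: by bond order is meant the Wiberg bond order in the IAO basis, by charge the IAO charge, at B3LYP-D3(BJ)/def2-SVP. By that measure N8-C6 stands at 77% of its change in bond order at the transition state, and C2-O1 stands at 35% of its change in bond order. For the breaking bond, N8-C2 stands at 61% of its change in bond order. As to the pair of forming bonds, N8-C6 is further along than C2-O1 at the transition state. Over the whole set, the three forming and breaking bonds have made 57% of their change in bond order on average at the transition state. Where on the path does the saddle point lie, then? The blind forecast that the transition state would be late does not hold: the saddle point is central.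

Which motion carries the molecule over the top? In the vibration, C2-O1 makes up 55% of the stretching of the three forming and breaking bonds in the imaginary mode, and N8-C2 makes up 35% of the stretching of the three forming and breaking bonds in the imaginary mode.

What remains is the energy, and a convention must be fixed for it: the level is M06-2X/def2-TZVP//B3LYP-D3(BJ)/def2-SVP in the gas phase and the energies are given in electronic energy, unless something else is named; a barrier is counted from the minimum at the reactant end of the path. What does the step cost between its ends? The computed answer is a 23.9 kcal/mol reaction energy in electronic energy between the minima at the two ends of the path at M06-2X/def2-TZVP//B3LYP-D3(BJ)/def2-SVP in the gas phase. How much does the height depend on the method chosen? One method yields a barrier of 75.4 kcal/mol in electronic energy above the minimum at the reactant end of the path at B3LYP-D3(BJ)/def2-SVP in the gas phase. Another yields a barrier of 70.5 kcal/mol in electronic energy above the minimum at the reactant end of the path at ωB97M-V/def2-TZVP//B3LYP-D3(BJ)/def2-SVP in the gas phase. The value to be judged is a barrier of 72.9 kcal/mol in electronic energy above the minimum at the reactant end of the path at M06-2X/def2-TZVP//B3LYP-D3(BJ)/def2-SVP in the gas phase. Regarding that height, the blind forecast of 48.0 kcal/mol for the barrier in electronic energy above the minimum at the reactant end of the path at M06-2X/def2-TZVP//B3LYP-D3(BJ)/def2-SVP in the gas phase was 24.9 kcal/mol too low.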